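`C[S:6]CC1CC1.C1C[CH:9]([Cl:3])C1`

Bonds to make and break: S6-C9 has to form and C9-Cl3 has to break, and nothing else is on the list. As drawn, the step is `C[S:6]CC1CC1.C1C[CH:9]([Cl:3])C1>>C[S@+:6](CC1CC1)[CH:9]1CCC1.[Cl-:3]`. Note to self: read the partners off one at a time. The sulfide side is `C[S:6]CC1CC1`. S6 is bonded to two carbons: a methyl group on one side, and on the other a methylene that carries a three-membered ring. The halide side is `C1C[CH:9]([Cl:3])C1`. C9 is a ring carbon of a four-membered ring; it holds one hydrogen, and Cl3 is attached to it. On the right of the arrow stands `C[S@+:6](CC1CC1)[CH:9]1CCC1`, where S6 has three carbon neighbours and a formal positive charge, and beside it `[Cl-:3]` with a formal negative charge. Nothing on the left joins S6 to C9, and nothing on the right joins C9 to Cl3. Both rings are intact on each side of the arrow, and the methyl group on S6 stays where it is. So C9 is the one carbon that changes partner, from Cl3 to S6. Charge check: neutral on the left, plus and minus on the right, so the two sides balance.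

As drawn, from left to right, this step is a bimolecular alkylation of a sulfide by an alkyl halide to a sulfonium salt.

Ground rules for everything below: what follows is electronic energy at B3LYP-D3(BJ)/ma-def2-SVP (with p functions on hydrogen) in a conductor-like polarizable continuum model of acetonitrile wherever nothing else is named, with each barrier counted from the complex of the two partners; the geometries were optimised in that medium too. For the bonds, the bond orders are of Wiberg's kind, in the IAO basis. The path has a single stage.

Now along the path. The atoms to watch are S6, C9 and Cl3, with C9 shared between the two changing bonds. At 2% of the stretch of the path in which the bonds change the electronic energy at B3LYP-D3(BJ)/ma-def2-SVP (with p functions on hydrogen) in a conductor-like polarizable continuum model of acetonitrile is 7.4 kcal/mol above the complex of the two partners, with S6-C9 at 3.11 Å (bond order 0.02), C9-Cl3 at 2.01 Å (0.83).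

Where does the transition state lie? The transition state comes at 47% of the stretch of the path in which the bonds change. And how far have the bond changes come at that point? Judged by how far the bond changes have come at the transition state, 48% on average (under 40% early, over 60% late), the transition state is central; the per cent of the stretch says where it lies on the way, which is another measure. How high does the top of the path stand? The calculation gives a barrier of 20.4 kcal/mol in electronic energy above the complex of the two partners at B3LYP-D3(BJ)/ma-def2-SVP (with p functions on hydrogen) in a conductor-like polarizable continuum model of acetonitrile, and beside it stands a barrier of 28.6 kcal/mol in electronic energy above the complex of the two partners at ωB97M-V/def2-TZVP//B3LYP-D3(BJ)/ma-def2-SVP (with p functions on hydrogen) in a conductor-like polarizable continuum model of acetonitrile.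

One more point of the path, then. The bonds to read there are S6-C9 and C9-Cl3, with a length and a bond order for each. At 76% of the stretch of the path in which the bonds change the electronic energy at B3LYP-D3(BJ)/ma-def2-SVP (with p functions on hydrogen) in a conductor-like polarizable continuum model of acetonitrile is 12.7 kcal/mol above the complex of the two partners, with S6-C9 at 2.29 Å (bond order 0.67), C9-Cl3 at 2.86 Å (0.08).

The point at 76% of that stretch is not the path's end: its energy stands 21.5 kcal/mol above the minimum at the product end of the path. The calculation finds a reaction energy of -8.8 kcal/mol in electronic energy between the minima at the two ends of the path at B3LYP-D3(BJ)/ma-def2-SVP (with p functions on hydrogen) in a conductor-like polarizable continuum model of acetonitrile.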